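`COC(=O)[N-:2]/[N+:7](C)=[N:9]/C.C[CH:3]=[CH2:5]>>COC(=O)[N:2]1[N:7](C)[N:9](C)[CH2:5][C@@H:3]1C`

`C/[N:9]=[N+:7](\C)[N-:2]C(=O)C(F)(F)F.C[CH:3]=[CH2:5]>>C[N:9]1[N:7](C)[N:2](C(=O)C(F)(F)F)[C@@H:3](C)[CH2:5]1`

One class holds both reactions shown: taken from left to right as drawn, either one is a 1,3-dipolar cycloaddition of an azimine to an alkene.

The methoxycarbonyl member and the trifluoroacetyl member start from the same alkene and the same nitrogen chain. On the left-hand side of each stand an alkene, with a methyl group on C3 and a methylene end at C5, and an open chain of three nitrogen atoms, N9, N7 and N2. Methyl groups sit on N9 and N7, a double bond joins these two atoms, and the drawing places a positive formal charge on N7 and a negative one on N2. The right-hand side of each reaction is a single uncharged molecule with a five-membered ring. That ring runs from N2 through N7, N9 and C5 to C3 and closes back on N2. Two bonds form, N9-C5 and N2-C3. The N9-N7 double bond drops to a single bond, and the C5-C3 double bond drops to a single bond. One group is changed between the members, and it sits directly on N2, an atom of the new N2-C3 bond: a methoxycarbonyl group in the methoxycarbonyl member, a trifluoroacetyl group in the trifluoroacetyl member, each bound through its carbonyl carbon. On the left-hand side N2 is the end of the chain; on the right-hand side it is the ring atom between N7 and C3, and the group stands on it outside the ring.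

One definition serves both members: right-hand side less left-hand side, taken between the separate, relaxed molecules of the two sides; the level B3LYP-D3(BJ)/def2-SVP and electronic energy are common to the four reaction energies; a difference of 1.0 kcal/mol or less is too close to call; above that, the lower reaction energy is the more negative or less positive one; in the solvent model no structure is relaxed again: reactants and products stand as optimised in the gas phase.

The methoxycarbonyl member's reaction energy in the gas phase amounts to -40.7 kcal/mol, the trifluoroacetyl member's to -49.9 kcal/mol: the trifluoroacetyl member is lower in reaction energy by 9.2 kcal/mol.

For the reaction energy in a conductor-like polarizable continuum model of acetonitrile the calculation returns -35.5 kcal/mol for the methoxycarbonyl member and -43.1 kcal/mol for the trifluoroacetyl member; the trifluoroacetyl member's reaction energy is the lower of the two, by 7.6 kcal/mol.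

The difference, the trifluoroacetyl member's reaction energy less the methoxycarbonyl member's, is what a formal exchange would cost or give: the trifluoroacetyl member's reaction forwards together with the methoxycarbonyl member's backwards.

Putting the conductor-like model of acetonitrile in place of the gas phase shifts the methoxycarbonyl member's reaction energy by +5.2 kcal/mol and the trifluoroacetyl member's by +6.8 kcal/mol; the difference between the two changes by 1.6 kcal/mol, from -9.2 kcal/mol to -7.6 kcal/mol.

For 289 pairs from 214 reactions of the class, this change of medium shifts a reaction energy by 6.1 kcal/mol and the difference within a pair by 1.0 kcal/mol, median sizes; in eight pairs out of ten the difference changes by at most 1.7 kcal/mol; a lower member is named in the gas phase in 224 pairs; in the conductor-like model of acetonitrile that member stays lower in 193, gives way in 1, and the call is too close in 30; this pair was itself counted.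

In the case of one more pair from this class, take the difference as it stands in the gas phase and use that value in the conductor-like model of acetonitrile: eight pairs out of ten stay within 1.7 kcal/mol; the ranking is kept in 193 of 224 ranked pairs; for a single reaction energy the median shift is 6.1 kcal/mol, two times the difference's 1.0 kcal/mol or more; the 1.7 kcal/mol reflects how the differences scatter, not how accurate the continuum model is.

For this pair the rule is off by 1.6 kcal/mol, a miss within the 1.7 kcal/mol that covers eight pairs in ten; the trifluoroacetyl member stays the lower member, in the gas phase and in the conductor-like model of acetonitrile.

How often such an estimate holds was counted on some computed cases of the class; for further cases it may hold less often.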